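`[CH:5]1([C:2](=[O:6])[NH:3][c:4]2n[nH]c3cc(ccc23)Cc2ccc(cc2)O)CC1`

Start with the rings: a phenol ring and an indazole are joined by a methylene bridge, and at C4, on the pyrazole half of the indazole, sits an amide nitrogen, N3, whose carbonyl carbon C2 carries a cyclopropyl group. Here is the drawing: `[CH:5]1([C:2](=[O:6])[NH:3][c:4]2n[nH]c3cc(ccc23)Cc2ccc(cc2)O)CC1`. The bond that turns is C2-N3. What happens here is a rotation about the bond from carbon to nitrogen of an N-aryl amide. C4 and H3 trade places: C4 is on the side of O6 before the turn, H3 after the turn. The group joined through N3-C4 turns as well. The source of the geometries and energies is a neural network potential, OrbMol v2.

The forecaster began with the form before the turn, reading it as the ordinary trans secondary amide, with the ring-bearing substituent on nitrogen kept away from the cyclopropyl group. In that form the aromatic ring could stay almost coplanar, which allowed a weak contact between O6 and a nearby ring hydrogen on the fused benzene side. The form after the turn put the indazole next to the cyclopropyl group, and the forecaster judged that this clash would twist the ring and lose the contact, at a moderate penalty given how small and tied-back the cyclopropyl group is. Turning the bond, the forecaster reasoned, broke the overlap of the nitrogen lone pair with the carbonyl, yet the barrier seemed likely to stay below that of a simple alkyl amide because the heteroaromatic ring already shared that lone pair and could take it up at the transition state. The cyclopropyl group, donating slightly into the carbonyl, looked set to reduce its demand on nitrogen further, and the gas phase offered no polar stabilization of the ground state. At the saddle point, the forecaster thought, C2-N3 would lose its partial double-bond character as the nitrogen pyramidalized, and the bond would lengthen.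

Now for what the calculation found. The potential approximates ωB97M-V with def2-TZVPD. At the transition state C2-N3 reads 1.46 Å; it is 1.37 Å before the turn and 1.37 Å after the turn. The guess of 1.43 Å for the axis at the saddle point turned out 0.03 Å too short. At the transition state C2-O6 reads 1.20 Å; it is 1.22 Å before the turn and 1.22 Å after the turn. C2-C5 is 1.49 Å before the turn, 1.48 Å in the transition structure and 1.49 Å after the turn. The torsion angle O6-C2-N3-H3 reads 60° at the transition state, against about 170° before the turn and about 10° after the turn. The torsion angle O6-C2-N3-C4 goes from about 5° before the turn to -62° at the transition state and to about -175° after the turn. At the saddle point C4 and H3 straddle the carbonyl plane and lean toward O6. The angle sum at N3 reads about 330° in the transition state, against 358° before the turn and 360° after the turn. Only one of the two paths over the top was computed.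

So how tall is the climb? The scale is gas-phase electronic energy, from the first minimum. The calculation finds a 15.1 kcal/mol barrier. One initial conformer underlies the barrier. The guess for the barrier, 15.0 kcal/mol, was 0.1 kcal/mol too low. The same saddle point gives a barrier of 13.9 kcal/mol for the way back. The second minimum sits 1.2 kcal/mol above the first. For the end minus the start the guess stood at 3.0 kcal/mol, 1.8 kcal/mol too high.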